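The reactant `[H]/[N:5]=[C:4](\C)[O:6][N:2]=C` carries at its centre the carbon C4, which bears a methyl group, the imine nitrogen N5 with its single hydrogen, and the oxygen O6. That oxygen is joined in turn to N2, the nitrogen of a terminal methyleneamino group. In the product `C=[N:2][NH:5][C:4](C)=[O:6]` the same N2 sits on N5, which keeps its hydrogen, and O6 has become a carbonyl oxygen. Reading the two drawings side by side, N2-N5 forms and O6-N2 breaks. C4-O6 rises to a double bond, and C4-N5 drops to a single bond. The methyleneamino group thus moves from one end of the three-atom unit N5, C4, O6 to the other, and at the transition state the reacting atoms N5, C4, O6 and N2 form a ring of four atoms.

What would one expect from these structures alone? The forecaster reasoned that a shift through four centres should be costly. It reasoned that the nitrogen-oxygen single bond should be cheap to stretch, and that the lone pairs on N2 and on O6 could ease the reorganisation. The forecaster argued that replacing an imine and a nitrogen-oxygen bond by a carbonyl and a nitrogen-nitrogen bond should release much energy, so it expected a transition state ahead of the midpoint of the path. The forecaster thought that the oxygen-nitrogen bond would give way while the two nitrogens were still apart, so that cleavage would run ahead of bond formation. It expected both changes to pass in a single stage, with no intermediate or plateau on the way.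

Two conventions are needed for following the path. For the energies, barriers are counted from the minimum at the reactant end of the path; unless something else is named they are given in electronic energy, in the gas phase, at B3LYP-D3(BJ)/def2-SVP. For the bonds, by bond order is meant the Wiberg bond order in the IAO basis.

The place to look is the top of the profile, where N2 stands between its old partner O6 and its new partner N5: at 39% of the stretch of the path in which the bonds change the electronic energy at B3LYP-D3(BJ)/def2-SVP in the gas phase is 42.7 kcal/mol above the minimum at the reactant end of the path, with N2-N5 at 2.11 Å (bond order 0.42), O6-N2 at 2.03 Å (0.41). The height of the climb is a 42.7 kcal/mol barrier in electronic energy above the minimum at the reactant end of the path at B3LYP-D3(BJ)/def2-SVP in the gas phase. Single-point energies on the same geometries yield a 49.6 kcal/mol barrier in electronic energy above the minimum at the reactant end of the path at ωB97M-V/def2-TZVP//B3LYP-D3(BJ)/def2-SVP in the gas phase. On this height, the blind forecast of 38.0 kcal/mol for the barrier in electronic energy above the minimum at the reactant end of the path at B3LYP-D3(BJ)/def2-SVP in the gas phase came out 4.7 kcal/mol too low. Regarding the location of the saddle point, the blind forecast that the transition state would be early does not hold: judged by how far the bond changes have come, the transition state is central.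

The next thing to examine is the pair of bonds at N2 and their relation along the path. The forecast that O6-N2 would change before N2-N5 along the path has the numbers leaning in its favour: they put the breaking of O6-N2 ahead at the transition state, though not by enough on every measure for a firm call. As to the form of the profile, the forecast that the path would run in one stage holds: the path has a single stage.

What remains is the product end, where N2 has its new partner and O6 belongs to the carbonyl group: at 98% of the stretch of the path in which the bonds change the electronic energy at B3LYP-D3(BJ)/def2-SVP in the gas phase is 20.7 kcal/mol below the minimum at the reactant end of the path, with N2-N5 at 1.43 Å (bond order 1.00), O6-N2 at 2.54 Å (0.01).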